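What could the forecaster see, and what was hidden from it? It saw the two drawn structures, `N=[C:6]=[CH:9][CH:2](O)[CH2:7]O` and `[H]/N=[C:6](/[CH:9]=[CH:2]\O)[CH2:7]O`, the list of bonds that change, and the method. It saw no length, no bond order and no energy.

What do the structures say by themselves? In the reactant C7, the carbon of the hydroxymethyl group, is bonded to C2, which bears a hydroxyl group. C2 is bonded to C9, and C9 is doubly bonded to C6, the carbon that also carries the double bond to nitrogen. In the product C7 is bonded to C6. So C7-C2 breaks and C7-C6 forms. C6-C9 drops to a single bond, and C2-C9 rises to a double bond. The reacting atoms C7, C2, C9 and C6 make a ring of four at the transition state.

How high did the forecaster put the barrier? The forecaster reasoned that a saturated carbon would have to bridge two carbons at once. It reasoned, mistakenly, that the migrating carbon had nothing on it that could stabilise such a bridge: C7 in fact bears a hydroxyl group, which can stabilise radical or cationic character there. The hydroxyl group on C2 and the nitrogen were thought to help only slightly, so the forecaster expected a costly step.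

Where did it put the transition state? The forecaster thought that the product would be the more stable side. It reasoned that the migrating carbon should nonetheless sit roughly between its old and its new anchor, so its guess was central. It expected the forming bond to be somewhat longer than the breaking one.

What has to be known first is the geometry. The calculation gives C7-C2 at 2.37 Å and C7-C6 at 2.22 Å at the transition state. The guess that the forming bond would be the longer of the two did not hold. A length alone does not tell how much bonding is left, and a definition is needed here: by bond order is meant the Wiberg bond order in the IAO basis, by charge the IAO charge, at B3LYP-D3(BJ)/def2-SVP on the data set's geometries. The calculation gives a C7-C2 bond order of 0.33 at the transition state and a C7-C6 bond order of 0.36. On how far each has come: C7-C2 has made 67% of its change in bond order, and C7-C6 has made 37% of its change in bond order. For the pair as a whole, on average the two forming and breaking bonds stand at 52% of their change in bond order. The two bonds of the carbon chain show a C6-C9 bond order of 1.52 and a C2-C9 bond order of 1.22. What charge does the migrating carbon carry? The calculation gives a charge of -0.24 e on C7, beside a charge of 0.23 e on C6 and a charge of 0.19 e on C2.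

Now the energies, and with them the question of how they are counted: barriers are counted from the reactant as the data set optimised it on its own; unless something else is named they are given in electronic energy, in the gas phase, at B3LYP-D3/TZVP. The RGD1 data set reports no path followed from this saddle point at a DFT level; it assigned the saddle point to this reaction with a trained classifier; the energies, at B3LYP-D3/TZVP, are the set's own, and the bond orders and charges are ours, at B3LYP-D3(BJ)/def2-SVP on the set's geometries. The data set lists this step in the opposite direction: the side told here as the reactant is the one that it lists as the product, and the barrier told here is counted from the data set's own energies of the saddle point and of that side. For the climb the calculation gives a barrier of 78.4 kcal/mol in electronic energy at B3LYP-D3/TZVP in the gas phase (above the reactant as the data set optimised it on its own). For the balance of the two sides it gives a reaction energy in electronic energy at B3LYP-D3/TZVP in the gas phase (between the molecules of the two sides, each as the data set optimised it on its own) that comes to -10.0 kcal/mol. The way back has an 88.4 kcal/mol reverse barrier in electronic energy at B3LYP-D3/TZVP in the gas phase (above the product as the data set optimised it on its own).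

What became of each item? On the breaking bond: the blind forecast of 2.15 Å for C7-C2 at the transition state was 0.22 Å too short. On the forming bond: the forecast of 2.30 Å for C7-C6 was 0.08 Å too long, which counts as a hit. On the position of the saddle point: the blind forecast that the transition state would be central holds: the saddle point is central. On the barrier: the blind forecast of 50.0 kcal/mol for the barrier in electronic energy at B3LYP-D3/TZVP in the gas phase (above the reactant as the data set optimised it on its own) was 28.4 kcal/mol too low.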